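`C/[N+:6]([O-:8])=[CH:4]/c1cccs1.N#C/[CH:7]=[CH:3]/C#N`

Look first at what sits on the reacting atoms. C4 carries a thiophene ring and one hydrogen and is double-bonded to N6. N6 carries a methyl group and O8, with a formal positive charge on N6 and a formal negative charge on O8. In the partner, C3 and C7 are joined by a double bond, and each of them bears one cyano group. Here is the step as drawn: `C/[N+:6]([O-:8])=[CH:4]/c1cccs1.N#C/[CH:7]=[CH:3]/C#N>>C[N:6]1[O:8][C@H:3](C#N)[C@@H:7](C#N)[C@@H:4]1c1cccs1`. As drawn, from left to right, this step is a 1,3-dipolar cycloaddition of a nitrone to an alkene. Which bonds have to change? C4-C7 forms and O8-C3 forms, while C4-N6 and C7-C3 each drop to a single bond. The product has a five-membered ring holding N6, O8, C3, C7 and C4.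

Now, what is open? How high is the barrier, what is the reaction energy, and how far do those numbers differ from level to level? The saddle point and the minima on both sides were optimised at B3LYP-D3(BJ)/def2-SVP, and every other level you meet today is a single point on those geometries. Here the level is B3LYP-D3(BJ)/def2-SVP in the gas phase, energies are told in electronic energy and a barrier is measured from the complex of the two partners, save where something else is named. The calculation starts from a barrier of 20.8 kcal/mol in electronic energy above the complex of the two partners at B3LYP-D3(BJ)/def2-SVP in the gas phase. Beside it stands a reaction energy that comes to 0.5 kcal/mol in electronic energy between the minima at the two ends of the path at B3LYP-D3(BJ)/def2-SVP in the gas phase.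

What happens when you change the basis set alone? You get a barrier of 19.9 kcal/mol in electronic energy above the complex of the two partners at B3LYP-D3(BJ)/6-31G(d)//B3LYP-D3(BJ)/def2-SVP in the gas phase, and with it a reaction energy that comes to -1.2 kcal/mol in electronic energy between the minima at the two ends of the path at B3LYP-D3(BJ)/6-31G(d)//B3LYP-D3(BJ)/def2-SVP in the gas phase. And the shift? From B3LYP-D3(BJ)/def2-SVP to B3LYP-D3(BJ)/6-31G(d)//B3LYP-D3(BJ)/def2-SVP the barrier, counted from the complex of the two partners, moves by 0.9 kcal/mol: the two values count as about the same; both barriers are in electronic energy in the gas phase.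

Take another functional next, with two basis sets in turn. The first level yields a barrier of 18.7 kcal/mol in electronic energy above the complex of the two partners at M06-2X/6-311+G(d,p)//B3LYP-D3(BJ)/def2-SVP in the gas phase. Its partner number is a reaction energy that comes to -11.0 kcal/mol in electronic energy between the minima at the two ends of the path at M06-2X/6-311+G(d,p)//B3LYP-D3(BJ)/def2-SVP in the gas phase. From B3LYP-D3(BJ)/def2-SVP to M06-2X/6-311+G(d,p)//B3LYP-D3(BJ)/def2-SVP the barrier, counted from the complex of the two partners, falls by 2.1 kcal/mol; both barriers are in electronic energy in the gas phase. The second level yields a barrier of 20.4 kcal/mol in electronic energy above the complex of the two partners at M06-2X/def2-TZVP//B3LYP-D3(BJ)/def2-SVP in the gas phase. Alongside comes a reaction energy that comes to -9.5 kcal/mol in electronic energy between the minima at the two ends of the path at M06-2X/def2-TZVP//B3LYP-D3(BJ)/def2-SVP in the gas phase. From B3LYP-D3(BJ)/def2-SVP to M06-2X/def2-TZVP//B3LYP-D3(BJ)/def2-SVP the barrier, counted from the complex of the two partners, moves by 0.4 kcal/mol: the two values count as about the same; both barriers are in electronic energy in the gas phase.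

Two levels remain. What does the first of them say? It yields a barrier of 19.4 kcal/mol in electronic energy above the complex of the two partners at ωB97X-D/def2-SVP//B3LYP-D3(BJ)/def2-SVP in the gas phase, paired with a reaction energy that comes to -9.9 kcal/mol in electronic energy between the minima at the two ends of the path at ωB97X-D/def2-SVP//B3LYP-D3(BJ)/def2-SVP in the gas phase. From B3LYP-D3(BJ)/def2-SVP to ωB97X-D/def2-SVP//B3LYP-D3(BJ)/def2-SVP the barrier, counted from the complex of the two partners, falls by 1.4 kcal/mol; both barriers are in electronic energy in the gas phase. And the other? There you find a barrier of 19.6 kcal/mol in electronic energy above the complex of the two partners at ωB97M-V/def2-TZVP//B3LYP-D3(BJ)/def2-SVP in the gas phase, paired with a reaction energy that comes to -11.6 kcal/mol in electronic energy between the minima at the two ends of the path at ωB97M-V/def2-TZVP//B3LYP-D3(BJ)/def2-SVP in the gas phase. From B3LYP-D3(BJ)/def2-SVP to ωB97M-V/def2-TZVP//B3LYP-D3(BJ)/def2-SVP the barrier, counted from the complex of the two partners, falls by 1.2 kcal/mol; both barriers are in electronic energy in the gas phase.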